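Let us start with what the drawing shows. The reactant `O=[C:8]1N[CH2:5]C[NH:4]1` is a five-membered ring with one carbonyl carbon, C8, held between two nitrogens that each carry a hydrogen. The other two ring atoms are methylene carbons. C5 is one of these methylenes, and it is bonded to the ring nitrogen that bears no label. N4 is the other nitrogen, bonded to C8 on one side and to the second methylene on the other. That second methylene lies between C5 and N4. In the product `O=[C:8]1N[CH-:5]C[NH2+:4]1` the hydrogen H5 has moved. C5-H5 breaks, and the carbon is left with a negative formal charge. N4-H5 forms, and the nitrogen takes a positive formal charge. The reacting atoms form a ring of four at the transition state.

What would we expect with nothing but the drawing? The forecaster pictured a very tight transfer geometry with poor overlap and expected it to be costly. It reasoned that the carbanion at C5 would get only weak support from its neighbours, and that an unscreened pair of charges should lie high above the neutral ring. The forecaster judged that N4 should be a poor base, since it thought the lone pair was partly lent to the carbonyl group. On these counts it expected a demanding climb. The forecaster reasoned that the transition state should resemble the product, because it expected the product to sit high above the reactant. It thought the carbon-hydrogen bond would have to stretch considerably before the nitrogen could catch the hydrogen, so that the breaking should come ahead of the making. The forecaster expected no intermediate, only one continuous swing of the hydrogen through a single saddle point.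

Now we walk along the path. Two conventions for the board: energies are given in electronic energy at B3LYP-D3(BJ)/def2-SVP in the gas phase, unless something else is named, and a barrier is counted from the minimum at the reactant end of the path; and the charges are IAO charges and the bond orders are of Wiberg's kind, in the IAO basis.

We look at H5 near the start of the stretch and ask where it stands between its two partners. The calculation gives this much: 11% into the stretch of the path in which the bonds change, the electronic energy at B3LYP-D3(BJ)/def2-SVP in the gas phase stands at 39.3 kcal/mol above the minimum at the reactant end of the path; N4-H5 is 1.74 Å long (bond order 0.07), C5-H5 is 1.22 Å long (0.85).

Next we want the top of the hill. For the position, the transition state lies at 62% of the stretch of the path in which the bonds change. For its height the calculation gives a barrier of 84.2 kcal/mol in electronic energy above the minimum at the reactant end of the path at B3LYP-D3(BJ)/def2-SVP in the gas phase. Beside it, on the same geometry, stands a barrier of 84.8 kcal/mol in electronic energy above the minimum at the reactant end of the path at ωB97M-V/def2-TZVP//B3LYP-D3(BJ)/def2-SVP in the gas phase. On the height, then: the blind forecast of 72.0 kcal/mol for the barrier in electronic energy above the minimum at the reactant end of the path at B3LYP-D3(BJ)/def2-SVP in the gas phase came out 12.2 kcal/mol too low. On the position: the blind forecast that the transition state would be late holds: judged by how far the bond changes have come, the transition state is late.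

How do the two bonds to H5 share the work? For the bond to carbon, C5-H5 reaches half of its change at 48% of the stretch of the path in which the bonds change, and for the bond to nitrogen, N4-H5 reaches half of its change at 49% of that stretch. On the sequence: the blind forecast that C5-H5 would change before N4-H5 along the path does not hold: along the path C5-H5 and N4-H5 change together. On the number of events: the forecast that the path would run in one stage holds: along the path the bonds change in one stage.

What remains is the product end, where we ask where H5 has settled and what energy the charged ring keeps. According to the calculation, 97% into the stretch of the path in which the bonds change, the electronic energy at B3LYP-D3(BJ)/def2-SVP in the gas phase stands at 80.5 kcal/mol above the minimum at the reactant end of the path; N4-H5 is 1.07 Å long (bond order 0.78), C5-H5 is 2.18 Å long (0.10).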